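`CC(C)(C)[C@@H:7]1[CH2:9][C:1](=O)[CH2:3]1`

A tert-butyl group and one hydrogen sit on C7 of the cyclobutanone in `CC(C)(C)[C@@H:7]1[CH2:9][C:1](=O)[CH2:3]1>>CC(C)(C)[CH:7]=[CH2:3].O=[C:1]=[CH2:9]`. As drawn, from left to right, this step is a [2+2] cycloreversion of a cyclobutanone to a ketene and an alkene. C7 is bonded to the methylene carbons C9 and C3, and both of these are bonded to the carbonyl carbon C1, the ring atom opposite C7. Two ring bonds break, C9-C7 and C3-C1, and these two share no atom. The alkene product is `[CH2:3]=[CH:7]C(C)(C)C`, made up of C7, C3 and the tert-butyl group. Its C7-C3 bond rises to a double bond, with C3 as the terminal methylene carbon. The other product is ketene, `[CH2:9]=[C:1]=O`, made up of C1, C9 and the carbonyl oxygen. Its C9-C1 bond rises to a double bond, and C1 carries two double bonds, one to oxygen and one to C9. Barriers are told in electronic energy, at B3LYP-D3(BJ)/def2-SVP; the structures are the gas-phase ones throughout, and a solvent model is laid on them in single-point calculations; barriers are heights above the reactant at its lowest located minimum. From a conductor-like polarizable continuum model of acetonitrile to the SMD (solvation model based on density) continuum model of acetonitrile this step's barrier goes from 47.3 kcal/mol to 48.1 kcal/mol, and the shift is +0.8 kcal/mol. Looking at all 53 counted steps of this class, a median shift of +1.1 kcal/mol is found, and a span of +0.8 kcal/mol to +1.4 kcal/mol for eight of ten; this step is one of the counted; it lies at the lower edge of that span. With a further step of the class in view, the barrier in the SMD model of acetonitrile is estimated as the one in the conductor-like model of acetonitrile plus 1.1 kcal/mol; the margin that goes with the estimate is 0.3 kcal/mol, the span's greatest distance from the median; that margin is on the change of model alone. This step's barrier by the rule is 47.3 kcal/mol plus 1.1 kcal/mol, which is 48.4 kcal/mol; computed in the SMD model of acetonitrile, the barrier is 48.1 kcal/mol, and that leaves 0.3 kcal/mol, inside the margin; the barrier in the conductor-like model of acetonitrile, left as it is, lies 0.8 kcal/mol from the value computed in the SMD model of acetonitrile.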